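Study note on one step: `C1CCC(/[CH:9]=[S+:3]/[O-:5])C1.C[C:7]#[C:2]Br>>C[C:7]1=[C:2](Br)[C@@H:9](C2CCCC2)[S:3][O:5]1`.

On seeing the structures the forecaster thought of the sulfine as a three-atom dipole with ends at C9 and O5 and of the bromoalkyne as the two-atom partner.

The step drawn here, read from left to right, is a 1,3-dipolar cycloaddition of a sulfine (a thiocarbonyl oxide) to an alkyne.

Partner A is `[O-:5]/[S+:3]=[CH:9]/C1CCCC1`, which bears S3, O5 and C9, and partner B is `C[C:7]#[C:2]Br`, which bears C2 and C7.

Reading the drawing first: on the left, C9 is bonded to S3 and carries the cyclopentyl ring, and S3 is bonded to O5. The formal charges sit on S3, positive, and on O5, negative. In the alkyne, C2 carries the bromine, C7 carries the methyl group, and the two are joined by a triple bond. On the right, C9-C2 and O5-C7 are new bonds, and they close a five-membered ring of C9, C2, C7, O5 and S3.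

Back to the forecast. The forecaster reasoned that C9 would be the more nucleophilic end of the dipole and should pair with C2 as the better acceptor. It argued that the bromine on C2 would withdraw electrons and that the methyl group on C7 would push density onto C2. The forecaster expected O5 to close onto C7 as the less nucleophilic end. It reasoned that the carbon-carbon contact would be the stronger one, so C9-C2 should stand noticeably shorter than O5-C7 at the transition state. The forecaster reasoned that an alkyne would be a poorer dipolarophile than an alkene because its orbitals would be more tightly held and its carbons would have to bend. It then guessed a figure for the barrier from that. The forecaster expected the reaction to release energy, which would pull the transition state toward the start of the path. It judged that the partial bonds it pictured would place the transition state in the middle of the path. The forecaster concluded that the transition state would be central.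

Now the calculation. For the energies, the level is ωB97M-V/def2-TZVP//B3LYP-D3(BJ)/def2-SVP in the gas phase and the energies are given in electronic energy, unless something else is named; a barrier is counted from the separated molecules. The saddle point carries a single imaginary frequency of 381i cm-1, and the path has a single stage.

Overall the drawn step comes with a reaction energy of -59.7 kcal/mol in electronic energy between the separate, relaxed molecules of the two sides at ωB97M-V/def2-TZVP//B3LYP-D3(BJ)/def2-SVP in the gas phase.

How high is the pass? Start with the cost of reshaping the two molecules: the electronic distortion energy of partner A at B3LYP-D3(BJ)/def2-SVP in the gas phase, 10.5 kcal/mol, is smaller than that of partner B, 13.2 kcal/mol. The 10.5 kcal/mol of electronic energy to distort partner A, the 13.2 kcal/mol of electronic energy to distort partner B and the electronic interaction energy of -14.1 kcal/mol between them add up to the barrier of 9.6 kcal/mol in electronic energy above the separated molecules at B3LYP-D3(BJ)/def2-SVP in the gas phase. The barrier to carry forward from these notes is a barrier of 20.5 kcal/mol in electronic energy above the separated molecules at ωB97M-V/def2-TZVP//B3LYP-D3(BJ)/def2-SVP in the gas phase. The blind forecast of 22.0 kcal/mol for the barrier in electronic energy above the separated molecules at ωB97M-V/def2-TZVP//B3LYP-D3(BJ)/def2-SVP in the gas phase lies 1.5 kcal/mol over the calculated value and counts as a hit.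

Next, the geometry of the saddle point. The optimised structure has C9-C2 measuring 2.28 Å at the transition state. The forecast of 2.20 Å for C9-C2 is 0.08 Å shorter than the calculated value and counts as a hit. At the oxygen end the same structure has O5-C7 measuring 2.22 Å. The forecast of 2.45 Å for O5-C7 is 0.23 Å longer than the calculated value. The guess that C9-C2 would stand noticeably shorter than O5-C7 at the transition state does not hold: C9-C2 is slightly longer. For scale, the closed ring has C9-C2 measuring 1.51 Å at the product end of the path and O5-C7 measuring 1.36 Å.

Lengths alone leave open how far the electrons have moved, so bond orders are the next thing to write down. Here the bond orders are of Wiberg's kind, in the IAO basis and the charges are IAO charges, at B3LYP-D3(BJ)/def2-SVP. The two new contacts show a bond order of 0.31 for C9-C2 at the transition state and a bond order of 0.25 for O5-C7. The saddle point also has a bond order of 1.36 for C9-S3, a bond order of 2.42 for C2-C7 and a bond order of 1.16 for O5-S3. In the motion along the imaginary mode, C9-C2 makes up 60% of the stretching of the two forming bonds in the imaginary mode, and O5-C7 makes up 40% of the stretching of the two forming bonds in the imaginary mode.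

How far along the path does this structure stand? C9-C2 stands at 31% of its change in bond order at the transition state, and O5-C7 stands at 24% of its change in bond order. On average the two forming bonds stand at 27% of their change in bond order, and the calculation has a synchronicity of 0.87 at the transition state. The blind forecast that the transition state would be central does not hold: this is an early transition state.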